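Which bonds have to be made, and which lose their double bond, among the labelled atoms of this reaction: `C/[N:3]=[N+:1](\C)[N-:9]C(=O)C(F)(F)F.C/[CH:2]=[CH:6]/OC(F)(F)F>>C[N:3]1[N:1](C)[N:9](C(=O)C(F)(F)F)[C@@H:2](C)[C@@H:6]1OC(F)(F)F`? As drawn, from left to right, this step is a 1,3-dipolar cycloaddition of an azimine to an alkene. You make two new bonds, N3-C6 and N9-C2. N3-N1 drops to a single bond. C6-C2 drops to a single bond as well.

What are you starting from? Take the azimine, `C/[N:3]=[N+:1](\C)[N-:9]C(=O)C(F)(F)F`: a chain of three nitrogens, N3, N1 and N9. N1, in the middle, carries the formal positive charge and a methyl group. N9, at one end, carries the formal negative charge and a trifluoroacetyl group. N3, at the other end, carries a methyl group.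

And the alkene, `C/[CH:2]=[CH:6]/OC(F)(F)F`? Its carbons C2 and C6 each hold one hydrogen. C2 bears a methyl group, C6 bears a trifluoromethoxy group through its oxygen, and these two groups stand trans across the double bond as drawn.

What do you get? The product, `C[C@H:2]1[C@H:6](OC(F)(F)F)[N:3](C)[N:1](C)[N:9]1C(=O)C(F)(F)F`, is a saturated five-membered ring, and you read it round as N3, N1, N9, C2, C6. It carries no formal charge. Each ring nitrogen has three single bonds. C6 now holds a nitrogen and an oxygen, whereas C2 holds a nitrogen and the carbon of its methyl group. Both carbons are stereocentres in the drawing.

The zero of every barrier is the separated molecules; barriers are told in electronic energy, at B3LYP-D3(BJ)/def2-SVP; nothing was optimised in a solvent model: the gas-phase geometries are kept, and the energy in such a model is computed on them as they are. For this step the calculation gives a barrier of 5.0 kcal/mol in the gas phase and of 11.9 kcal/mol in a conductor-like polarizable continuum model of acetonitrile, a shift of +6.9 kcal/mol with the change of medium. Across the 203 steps counted in this class, eight of ten shifts lie from +1.7 kcal/mol to +6.3 kcal/mol, around a median of +4.1 kcal/mol; this step, itself counted, lies above that span. Where a further step of this class comes in, the class's rule gives that step's barrier in the conductor-like model of acetonitrile as the one in the gas phase plus 4.1 kcal/mol, the margin being 2.4 kcal/mol, the farthest that the span runs from its median; the margin is as wide as the shift scatters in the class and says nothing of a model's accuracy; at 2.4 kcal/mol the margin is over half of the median's 4.1 kcal/mol: the rule says which way the barrier shifts rather than how far. Worked through for this step, 5.0 kcal/mol plus 4.1 kcal/mol equals 9.1 kcal/mol, and the calculation in the conductor-like model of acetonitrile has 11.9 kcal/mol; the two lie 2.8 kcal/mol apart, outside the margin; with nothing added the gap would be 6.9 kcal/mol. B3LYP-D3(BJ)/def2-SVP puts this step's gas-phase barrier too low: on the same geometries ωB97M-V/def2-TZVP gives 14.6 kcal/mol.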